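Which bonds have to be made and broken, by atom label, in `C#C[C:9](=[O:7])[CH2:2][OH:3]>>C#C[C@H:9]([OH:7])[CH:2]=[O:3]`? The steps classed with this one are steps that start from one molecule, taken from two public data sets and computed anew; they share one pattern of bonds with it: a carbon-hydrogen bond forms, a hydrogen-oxygen bond forms, a carbon-hydrogen bond breaks, a hydrogen-oxygen bond breaks, a carbon-oxygen single bond becomes a double bond and a carbon-oxygen double bond becomes a single bond. The class takes in which changing bonds share an atom and leaves out all else in a structure; in size the members go up to 10 non-hydrogen atoms.

C9-H2 and O7-H3 are the two bonds that form; C2-H2 and O3-H3 are the two that break. O3-C2 rises to a double bond, and C9-O7 drops to a single bond.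

What is the reactant? `C#C[C:9](=[O:7])[CH2:2][OH:3]` is a ketone with a hydroxyl group on the carbon next to the carbonyl carbon. C9 is the carbonyl carbon, double-bonded to O7, and it carries an ethynyl group and C2. C2 is a methylene carbon that bears H2, a further hydrogen and O3, and O3 carries H3.

Which atoms take part in the saddle point? There the reacting atoms form a ring of six atoms: C9, O7, H3, O3, C2 and H2.

What is new in the product? `C#C[C@H:9]([OH:7])[CH:2]=[O:3]` is an aldehyde, with C2 as the aldehyde carbon and O3 as its carbonyl oxygen. C9 is now a stereocentre, drawn in one configuration, and bears the former H2, the hydroxyl oxygen O7, the ethynyl group and C2.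

How high is the barrier of this step?

Geometries from B3LYP-D3(BJ)/def2-SVP; on them electronic energies in the gas phase, barriers from the minimum at the reactant end of the path. The barrier of this step: 46.9 kcal/mol at M06-2X/def2-TZVP; 46.1 kcal/mol at ωB97M-V/def2-TZVP; the move, -0.8 kcal/mol. Its class, 80 steps computed alike, has a median of -0.9 kcal/mol for that change, with eight of ten from -1.5 kcal/mol to -0.3 kcal/mol: this step lies inside that span. What carries over to a next step computed alike is the barrier at M06-2X/def2-TZVP plus the class's median, with an allowance of 0.6 kcal/mol, as an estimate of the barrier at ωB97M-V/def2-TZVP: it held in eight of ten or more of these steps. Left as it stands, this step's 46.9 kcal/mol at M06-2X/def2-TZVP lies 0.8 kcal/mol from its barrier at ωB97M-V/def2-TZVP; adding the median gives 46.0 kcal/mol and leaves 0.1 kcal/mol: within the allowance. The 80 steps counted include this step.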